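Student: In `C[C:5](C[C:4](N)=[O:2])([CH:3]=O)[NH2:7]>>[H]/[N:7]=[C:5](\C)C[C:4](N)([OH:2])[CH:3]=O`, which bonds go first, and how high is the climb?

Start with what the drawing shows. The reactant `C[C:5]([NH2:7])([CH:3]=O)C[C:4](N)=[O:2]` has a quaternary carbon, C5, that carries four things: a methyl group, the amino group with N7 and H7, the formyl carbon C3, and a methylene group. That methylene links C5 to the amide carbon C4, which bears its own amino group and the carbonyl oxygen O2. In the product `[H]/[N:7]=[C:5](\C)C[C:4](N)([OH:2])[CH:3]=O` the formyl group sits on C4 and the oxygen carries a hydrogen. Reading the two drawings against each other gives the list of changes. C5-C3 breaks. C4-C3 forms. N7-H7 breaks. O2-H7 forms. C5-N7 rises to a double bond, and C4-O2 drops to a single bond. The reacting atoms form a ring of six atoms at the transition state.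

Now the reasoning from the structures alone. The forecaster reasoned that a migrating carbon group would bridge two centres less easily than a proton. It thought that the amide carbon would be a poor target for the incoming formyl group, and that the product would offer no real pull. From this it expected a very high barrier. On the sequence, the forecaster pictured the lone pair on N7 pushing toward C5 while the bond to C3 stretches. It expected the carbon transfer to come first and to build alkoxide character on O2, and it expected H7 to slide across only afterwards. The saddle point should then be central, and the path should show two stages through its one transition state.

Let us walk the computed path. Two conventions are needed. For the energies, barriers are counted from the minimum at the reactant end of the path; unless something else is named they are given in electronic energy, in the gas phase, at B3LYP-D3(BJ)/def2-SVP. For the bonds, bond orders are Wiberg bond orders in the IAO basis and charges are IAO charges.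

Look at the start of the stretch and ask where the formyl carbon stands between its two partners, and where H7 stands between nitrogen and oxygen. In the calculation, 1% into the stretch of the path in which the bonds change, the electronic energy at B3LYP-D3(BJ)/def2-SVP in the gas phase stands at 20.1 kcal/mol above the minimum at the reactant end of the path; C4-C3 is 2.46 Å long (bond order 0.03), O2-H7 is 1.92 Å long (0.05), C5-C3 is 1.78 Å long (0.79), N7-H7 is 1.02 Å long (0.87).

How do the two breaking bonds compare along the way? For the carbon side, C5-C3 is half changed at 41% of the stretch of the path in which the bonds change, and for the hydrogen side, N7-H7 is half changed at 77% of that stretch. Regarding that sequence, the blind forecast that C5-C3 would change before N7-H7 along the path holds: along the path C5-C3 changes before N7-H7. The hydrogen has two bonds to consider, and along the path N7-H7 and O2-H7 change together.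

Where is the top? The computed answer is that the transition state lies at 65% of the stretch of the path in which the bonds change. The blind forecast that the transition state would be central holds: judged by how far the bond changes have come, the transition state is central.

Next, look at the far end of the stretch and ask the same two things of C3 and H7. There, 99% into the stretch of the path in which the bonds change, the electronic energy at B3LYP-D3(BJ)/def2-SVP in the gas phase stands at 35.6 kcal/mol above the minimum at the reactant end of the path; C4-C3 is 1.67 Å long (bond order 0.83), O2-H7 is 1.00 Å long (0.71), C5-C3 is 2.54 Å long (0.02), N7-H7 is 1.65 Å long (0.17).

Does the path fall into separate parts? As to its shape, the blind forecast that the path would run in two stages does not hold: the path has a single stage.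

That leaves the height you asked about. The top of this path corresponds to a 63.2 kcal/mol barrier in electronic energy above the minimum at the reactant end of the path at B3LYP-D3(BJ)/def2-SVP in the gas phase. A single-point energy on the same geometries yields a 68.3 kcal/mol barrier in electronic energy above the minimum at the reactant end of the path at ωB97M-V/def2-TZVP//B3LYP-D3(BJ)/def2-SVP in the gas phase. Concerning the height, the blind forecast of 50.0 kcal/mol for the barrier in electronic energy above the minimum at the reactant end of the path at B3LYP-D3(BJ)/def2-SVP in the gas phase was 13.2 kcal/mol too low.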